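What does swapping one group on the alkene do to the barrier of this ring closure? Let us put the reaction on the board, with the dimethoxymethyl member drawn out: `[CH2:6]=[NH+:9][CH2-:7].COC(OC)[C:8](C)=[CH2:1]>>COC(OC)[C@@:8]1(C)[CH2:7][NH:9][CH2:6][CH2:1]1`. The molecule `[CH2:6]=[NH+:9][CH2-:7]`, with its chain of C6, N9 and C7, is common to both members. The cyclopentyl member carries the alkene `C=C(C)C1CCCC1` where the dimethoxymethyl member carries `C=C(C)C(OC)OC`.

We read the two new bonds off the drawing: C6-C1 forms at the methylene end of the alkene, C7-C8 forms at the substituted end, and a ring of five atoms closes around N9. The group we vary stands directly on C8, beside a methyl group, and C8 is an atom that gains a bond. How high is the barrier in each member? Which new bond differs between the two, the one at the varied carbon or the one at the methylene end? How far has each bond come? We leave these questions on the board and start with the energies.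

For all that comes, unless the sentence names something else, read every energy as electronic energy at ωB97M-V/def2-TZVP on geometries from B3LYP-D3(BJ)/def2-SVP in the gas phase and every barrier as measured from the separated molecules. In the calculation, from the dimethoxymethyl member to the cyclopentyl member the barrier in electronic energy above the separated molecules at ωB97M-V/def2-TZVP//B3LYP-D3(BJ)/def2-SVP in the gas phase goes up by 1.9 kcal/mol, from 0.4 kcal/mol to 2.3 kcal/mol.

Now we look at each transition state. In each member the reacting atoms form a ring of five atoms, and the shape is exo. The varied group stands on C8. The bond to ask about next is C7-C8. The optimised structures show C7-C8 at 2.51 Å at the transition state of the dimethoxymethyl member and C7-C8 at 2.48 Å at the transition state of the cyclopentyl member. Then we cross to the methylene end of the alkene, where C6-C1 at the transition state of the dimethoxymethyl member, 2.56 Å, is longer than that bond at the transition state of the cyclopentyl member, 2.49 Å.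

We want a scale for progress as well as distances. Here the bond orders are of Wiberg's kind, in the IAO basis, at B3LYP-D3(BJ)/def2-SVP. On that scale, C6-C1 and C7-C8 are about equally far along at the transition state of the dimethoxymethyl member. At the transition state of the cyclopentyl member, C6-C1 and C7-C8 are about equally far along. Set side by side, the two members are about the same in the mean share of their change in bond order that the two forming bonds have made and the synchronicity, all at the transition state. Where does each member stand on the path? The transition state is early in both members.

At the end of the step, the calculation has the ring closed, and the reaction energy in electronic energy between the separate, relaxed molecules of the two sides at ωB97M-V/def2-TZVP//B3LYP-D3(BJ)/def2-SVP in the gas phase for the cyclopentyl member, -71.0 kcal/mol, is higher than that for the dimethoxymethyl member, -73.1 kcal/mol. Then we take the pair at the level of the geometries, where the barrier in electronic energy above the separated molecules at B3LYP-D3(BJ)/def2-SVP in the gas phase for the dimethoxymethyl member, -3.0 kcal/mol, is lower than that for the cyclopentyl member, -0.2 kcal/mol.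

Does the C6-C1 distance at the transition state go along with the barrier here?

In this pair the lower barrier in electronic energy above the separated molecules at ωB97M-V/def2-TZVP//B3LYP-D3(BJ)/def2-SVP in the gas phase goes with the longer C6-C1 distance at the transition state.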